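The forecaster thought first of a four-membered ring. I keep that thought and check it against the drawing. The reactant is `C[C:2](=O)/[C:9](C)=[C:5](/O)[NH2:3]`. C2 is the acetyl carbon. C9 carries a methyl group. C5 carries the hydroxyl group and the amino nitrogen N3. The products are `C[C:2](=O)[NH2:3]` and `C[C:9]#[C:5]O`. So I list the changes. C2-N3 forms. C2-C9 breaks. C5-N3 breaks. The four reacting atoms C2, C9, C5 and N3 make the ring.

Now the forecaster's reasoning, kept apart from mine. The forecaster reasoned that a shift through so small a ring would have poor orbital overlap and would demand much reorganisation. It reasoned that the nitrogen lone pair is conjugated with the enone in the reactant, and that this stabilisation would be gone at the saddle point. Both points should push the barrier up, in the forecaster's view. The forecaster thought that the carbonyl oxygen on C2 could accept charge as the nitrogen comes near, and that this should ease the cost somewhat. On these reasons the forecaster guessed its barrier.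

Next, the look of the saddle point. The forecaster judged the hydroxyalkyne product to be poorly stabilised, so it expected a step that costs energy. The forecaster inferred that the saddle point should therefore look like the products. It expected the bond from the acetyl carbon to the alkene carbon to be stretched a good deal. It expected the new bond to nitrogen to be somewhat longer than in a finished amide.

I turn to the geometry. What does the ring look like at the saddle point? The calculation gives C2-N3 at 1.55 Å and C2-C9 at 1.79 Å and C5-N3 at 2.10 Å at the transition state.

Lengths alone do not tell me how much bonding is left. I need bond orders, and a word on what they are: the bond orders are of Wiberg's kind, in the IAO basis and the charges are IAO charges, at B3LYP-D3(BJ)/def2-SVP on the data set's geometries. For the new bond the calculation gives a bond order of 0.82 for C2-N3 at the transition state. For the two bonds that break it gives a bond order of 0.54 for C2-C9 and a bond order of 0.29 for C5-N3. I set these two side by side: the bond order of C5-N3 at the transition state, 0.29, is smaller than that of C2-C9, 0.54. The fourth side of the ring has a bond order of 2.07 for C5-C9 at the transition state.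

How far has each bond come? For the bond to the acyl carbon, C2-N3 has made 67% of its change in bond order. For the carbon-carbon bond, C2-C9 has made 48% of its change in bond order. For the old bond to nitrogen, C5-N3 has made 75% of its change in bond order. Over the ring, on average the three forming and breaking bonds stand at 63% of their change in bond order.

A look at the charges. The calculation puts C2 with a charge of 0.42 e and N3 with a charge of -0.53 e.

Now I need energies, and a convention for them: barriers are counted from the reactant as the data set optimised it on its own; unless something else is named they are given in electronic energy, in the gas phase, at B3LYP-D3/TZVP. The energies are the RGD1 data set's own, at B3LYP-D3/TZVP; the set assigned the saddle point to this reaction with a trained classifier and reports no path followed from it at a DFT level; bond orders and charges are ours, at B3LYP-D3(BJ)/def2-SVP on the data set's geometries. The climb comes out as a barrier of 90.0 kcal/mol in electronic energy at B3LYP-D3/TZVP in the gas phase (above the reactant as the data set optimised it on its own). Across the step the calculation gives a reaction energy of 44.9 kcal/mol in electronic energy at B3LYP-D3/TZVP in the gas phase (between the molecules of the two sides, each as the data set optimised it on its own). For the way back it gives a reverse barrier of 45.2 kcal/mol in electronic energy at B3LYP-D3/TZVP in the gas phase (above the separate products, each as the data set optimised it on its own).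

Then the verdicts, one by one. On the position of the saddle point: the blind forecast that the transition state would be late holds: this is a late transition state. On the new bond: the blind forecast of 1.75 Å for C2-N3 at the transition state came out 0.20 Å too long. On the carbon-carbon bond: the forecast of 2.15 Å for C2-C9 came out 0.36 Å too long. On the height: the blind forecast of 55.0 kcal/mol for the barrier in electronic energy at B3LYP-D3/TZVP in the gas phase (above the reactant as the data set optimised it on its own) came out 35.0 kcal/mol too low.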